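`CS[C:8](=[S:5])[O:6][C:9](C)(C)[CH:7](C)C`

The ring of six atoms in which the bonds change, H7, S5, C8, O6, C9 and C7, lies inside the molecule on the left of this reaction: `CS[C:8](=[S:5])[O:6][C:9](C)(C)[CH:7](C)C>>CS[C:8]([SH:5])=[O:6].C[C:9](C)=[C:7](C)C`. The step drawn here, read from left to right, is a Chugaev elimination.

On the left stands one molecule, a methyl xanthate whose oxygen O6 is tied through C9 to a branched alkyl group. On the right stand two molecules. One is the alkene tetramethylethylene, made up of C7, C9 and their methyl groups. The other is a small sulfur compound in which C8 carries a thiol group, S5 with the former H7 on it.

The new bond on the right is H7-S5. Gone from the left side are H7-C7 and C9-O6. C7-C9 rises to a double bond, and this is the double bond of the alkene. O6-C8 rises to a double bond, and C8-S5 drops to a single bond.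

Counted from O6, C9 is the carbon next to oxygen and C7 the one beyond it, so H7 stands on the second carbon out from O6. C9 carries two methyl groups beside O6. C7 carries two methyl groups beside H7, the one hydrogen that C7 has. Of the two sulfurs on C8, S5 is the one drawn with the double bond, and it is the one that ends up bonded to the former H7; the other sulfur carries a methyl group.

Both reaction energies are taken between the separate, relaxed molecules of the two sides, the reactant side's energy being taken off the product side's; energies, geometries and harmonic frequencies alike come from B3LYP-D3(BJ)/def2-SVP, gas phase; throughout this class one molecule becomes two; 298.15 K, every species an ideal gas at 1 atm. The electronic reaction energy of this step, 13.1 kcal/mol, becomes -5.4 kcal/mol in free energy: the correction amounts to -18.5 kcal/mol. The entropy term alone comes to -14.4 kcal/mol: two molecules move and turn freely where one did, and what was vibration is now free motion; the rest of the correction, -4.1 kcal/mol, is zero-point energy and thermal enthalpy. Class aside, over 8,144 computed steps in which one molecule becomes two, none larger than 24 non-hydrogen atoms, the median correction is -15.1 kcal/mol, four in five from -17.1 kcal/mol to -13.3 kcal/mol; so a step of no known class is estimated by its electronic reaction energy less 15.1 kcal/mol, with 2.0 kcal/mol as the margin. That margin comes from the steps counted, most of which lose a small molecule, and does not hold for every class: many steps that split a molecule take off about 18 kcal/mol. Within the class, over 152 counted steps, the correction has its median at -18.1 kcal/mol; -19.3 kcal/mol to -17.2 kcal/mol holds four of five; the step told here stands inside that range. To estimate the reaction energy in free energy of a further step of this class, take 18.1 kcal/mol off its electronic reaction energy and allow 1.2 kcal/mol, that range's farthest reach from its median; the two margins come from how far the corrections scatter; the error of the level itself is in neither. The coarser rule, worked on this step, gives -2.0 kcal/mol where the calculation has -5.4 kcal/mol: 3.4 kcal/mol apart, outside the coarser rule's margin of 2.0 kcal/mol. The class's rule on this step: 13.1 kcal/mol less 18.1 kcal/mol gives -5.0 kcal/mol, 0.4 kcal/mol from the computed -5.4 kcal/mol, inside the class's margin of 1.2 kcal/mol; here the class's rule comes nearer.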